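Bonds to make and break, read off `COC(=O)[CH:5]=[N+:9]=[N-:8].C/[N:4]=[CH:6]/CCC#N>>COC(=O)[C@H:5]1[N:9]=[N:8][N:4](C)[C@H:6]1CCC#N`: C5-C6 forms, N8-N4 forms, and nothing is lost outright. As drawn, from left to right, this step is a 1,3-dipolar cycloaddition of a diazo compound to an imine.

Now the bonds that stay but change in the drawing. C5-N9 drops to a single bond. C6-N4 drops to a single bond as well. N9 and N8 are joined by a double bond on both sides of the arrow as drawn.

Left partner, the diazo compound: a methyl ester whose carbonyl carbon is attached to C5. C5 carries one hydrogen and is the carbon end of the chain C5, N9, N8. N9 has the formal plus charge and N8, the terminal nitrogen, the formal minus charge.

Right partner, the imine: N4 carries a methyl group. C6 carries one hydrogen and a chain of two methylene groups that ends in a cyano group. So two methylene groups stand between C6 and the cyano group, and the cyano group is outside the set of bonds that change. The ester group is outside it too.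

Pairing of the ends, as drawn: the diazo carbon C5 joins the imine carbon C6, and the terminal nitrogen N8 joins the imine nitrogen N4. N9 is the one reacting atom that gains no new neighbour.

The product has a five-membered ring of two carbons and three nitrogens, running C5, N9, N8, N4, C6 and back to C5. It has no formal charges left. In that ring, C5 holds its hydrogen and the ester group, C6 holds its hydrogen and the cyano-bearing chain, and N4 holds the methyl group. The ester group and the chain therefore sit on neighbouring ring carbons, and both of these carbons are drawn as stereocentres with a defined configuration.

At the saddle point the reacting atoms form a ring of five atoms, and the ester's carbonyl group lies s-cis to the reacting C5-N9 double bond.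

A bond's progress is the share made of its change in Wiberg bond order from end to end of the path; the energies, electronic, in the gas phase, at B3LYP-D3(BJ)/def2-SVP, count from the complex of the two partners. This step's barrier is 29.9 kcal/mol and its reaction energy -5.5 kcal/mol. At the saddle point C5-C6 measures 2.07 Å (bond order 0.46) and N8-N4 measures 2.10 Å (bond order 0.37). There the two forming bonds have come 39% of their way on the mean; in its class, 53 steps computed alike, the median is 37% and eight of ten lie between 33% and 41%: this step lies inside that span. Up to a reaction energy of -14.6 kcal/mol, their median, these steps make up the more downhill half, with saddle points at a median of 34%; the other half at 40%: in this class the bonds have come less far at the saddle points of the more downhill steps; this step is of the less downhill half. Taken class by class, 154 classes computed alike: the classes' saddle points lie at a median of 26% in the third with the most downhill median reaction energies (-108.0 kcal/mol to -35.0 kcal/mol), 39% in the middle third, 51% in the third at the uphill end (-10.0 kcal/mol to +38.3 kcal/mol); this step's class, at -14.6 kcal/mol, belongs to the middle third; for related steps textbooks know this direction, the more downhill the earlier the saddle point, as the Hammond postulate. Of every 100 steps of this step's class 60 have the bond in C5-C6's place further along at the saddle point, 0 the one in N8-N4's place, and in 40 the two are level or no call can be made; for this step no call can be made. A next step of this step's class has 4 points to allow for around the class's median: eight of ten or more of its steps keep within that; less far the more downhill that next step is.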